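Which number is the barrier of this step, when one saddle point can be quoted in so many ways? Let us begin with the drawing: `Br[C:8]([CH:7]=[CH2:5])=[CH2:2].COCC[CH:3]=[O:6]>>COCC[C@@H:3]1[CH2:2][C:8](Br)=[CH:7][CH2:5][O:6]1`. Bromine sits on C8, the carbon next to the C2 methylene end. C7 is a CH group next to the C5 methylene end. C3 is the aldehyde carbon, bonded to O6 and bearing a methoxyethyl chain. The new bonds C2-C3 and C5-O6 close a six-membered ring in the product. C2-C8, C7-C5 and C3-O6 each drop to a single bond, and C8-C7 rises to a double bond.

As drawn, from left to right, this step is a hetero-Diels-Alder reaction of a diene with a heterodienophile.

The forecaster reasoned that a carbonyl group would be a poor partner for an unactivated diene. It thought the carbon-oxygen double bond was strong and the electronic match modest. The forecaster judged that the bromine would do little to ease the barrier. The chain should make the aldehyde somewhat less electrophilic. The forecaster expected a barrier a bit above that of the simplest parent case. For the reaction energy, the forecaster reasoned that two new sigma bonds would replace two pi bonds. It expected the carbonyl pi bond to be relatively strong, so it judged that less energy would be released than with an all-carbon partner. The forecaster expected a clearly downhill step.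

Before any number, fix the setting, unless another is named: electronic energy, ωB97M-V/def2-TZVP//B3LYP-D3(BJ)/def2-SVP, the gas phase, with a barrier measured from the separated molecules. This step's numbers are for its exo transition state. The calculation gives this step a 27.7 kcal/mol barrier in electronic energy above the separated molecules at ωB97M-V/def2-TZVP//B3LYP-D3(BJ)/def2-SVP in the gas phase. The blind forecast of 27.0 kcal/mol for the barrier in electronic energy above the separated molecules at ωB97M-V/def2-TZVP//B3LYP-D3(BJ)/def2-SVP in the gas phase lies 0.7 kcal/mol under the calculated value and counts as a hit.

Now go through the kinds of energy. With zero-point energy included, the step shows a 29.8 kcal/mol barrier in electronic energy with zero-point energy above the separated molecules at ωB97M-V/def2-TZVP//B3LYP-D3(BJ)/def2-SVP in the gas phase. Enthalpy comes next, with a 29.0 kcal/mol barrier in enthalpy above the separated molecules at ωB97M-V/def2-TZVP//B3LYP-D3(BJ)/def2-SVP in the gas phase. The free energy of activation is the free-energy difference between the saddle point and the separated molecules, the quantity that enters a rate expression. The first such value is a 42.4 kcal/mol barrier in free energy (harmonic, 1 atm) above the separated molecules at ωB97M-V/def2-TZVP//B3LYP-D3(BJ)/def2-SVP in the gas phase. A change of standard state brings a 40.5 kcal/mol barrier in free energy (harmonic, 1 M) above the separated molecules at ωB97M-V/def2-TZVP//B3LYP-D3(BJ)/def2-SVP in the gas phase. The treatment of low modes brings a 43.6 kcal/mol barrier in free energy (low modes after Grimme, 1 atm) above the separated molecules at ωB97M-V/def2-TZVP//B3LYP-D3(BJ)/def2-SVP in the gas phase. With both changes, the step shows a 41.7 kcal/mol barrier in free energy (low modes after Grimme, 1 M) above the separated molecules at ωB97M-V/def2-TZVP//B3LYP-D3(BJ)/def2-SVP in the gas phase.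

Turning to the level of theory, level after level on the same structures (the saddle point and the minima on both sides, from B3LYP-D3(BJ)/def2-SVP), the barrier in electronic energy above the separated molecules in the gas phase reads 22.6 kcal/mol at B3LYP-D3(BJ)/def2-SVP, 28.2 kcal/mol at B3LYP/6-31G(d), 24.5 kcal/mol at M06-2X/6-31G(d), 21.0 kcal/mol at PBE0-D3(BJ)/def2-SVP and 27.7 kcal/mol at ωB97M-V/def2-TZVP. Take these one by one. In electronic energy in the gas phase, the change from B3LYP-D3(BJ)/def2-SVP to B3LYP/6-31G(d)//B3LYP-D3(BJ)/def2-SVP raises the barrier, counted from the separated molecules, by 5.6 kcal/mol. Next, in electronic energy in the gas phase, the change from B3LYP-D3(BJ)/def2-SVP to M06-2X/6-31G(d)//B3LYP-D3(BJ)/def2-SVP raises the barrier, counted from the separated molecules, by 1.9 kcal/mol. Finally, in electronic energy in the gas phase, the change from B3LYP-D3(BJ)/def2-SVP to PBE0-D3(BJ)/def2-SVP//B3LYP-D3(BJ)/def2-SVP lowers the barrier, counted from the separated molecules, by 1.6 kcal/mol.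

Solvent models come last. First, going from the gas phase to a conductor-like polarizable continuum model of acetonitrile at B3LYP-D3(BJ)/def2-SVP, in electronic energy, moves the barrier, counted from the separated molecules, by 0.7 kcal/mol: the two values count as about the same. Second, going from the gas phase to the SMD (solvation model based on density) continuum model of acetonitrile at B3LYP-D3(BJ)/def2-SVP, in electronic energy, moves the barrier, counted from the separated molecules, by 0.1 kcal/mol: the two values count as about the same. Third, going from the gas phase to a conductor-like polarizable continuum model of toluene at B3LYP-D3(BJ)/def2-SVP, in electronic energy, moves the barrier, counted from the separated molecules, by 0.4 kcal/mol: the two values count as about the same. Fourth, going from the gas phase to the SMD (solvation model based on density) continuum model of toluene at B3LYP-D3(BJ)/def2-SVP, in electronic energy, moves the barrier, counted from the separated molecules, by 0.2 kcal/mol: the two values count as about the same.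

The path ends with a -27.0 kcal/mol reaction energy in electronic energy between the minima at the two ends of the path at ωB97M-V/def2-TZVP//B3LYP-D3(BJ)/def2-SVP in the gas phase. The geometry's own level has a -25.6 kcal/mol reaction energy in electronic energy between the minima at the two ends of the path at B3LYP-D3(BJ)/def2-SVP in the gas phase. The two sides show a -29.8 kcal/mol reaction energy in electronic energy between the separate, relaxed molecules of the two sides at ωB97M-V/def2-TZVP//B3LYP-D3(BJ)/def2-SVP in the gas phase. The blind forecast of -21.0 kcal/mol for the reaction energy in electronic energy between the separate, relaxed molecules of the two sides at ωB97M-V/def2-TZVP//B3LYP-D3(BJ)/def2-SVP in the gas phase lies 8.8 kcal/mol over the calculated value.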